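What sits on the reacting atoms? You can read it straight off the drawing: `[H]/N=[CH:4]/[C:3](=C)[NH:8][CH:7]=O>>[H]/N=[CH:4]/[CH:7]=O.C=[C:3]=[NH:8]`. This step is classed by the bonds that change in it: a carbon-carbon bond forms, a carbon-carbon bond breaks, a carbon-nitrogen bond breaks and a carbon-nitrogen single bond becomes a double bond; the other members are steps that start from one molecule, taken from two public data sets and computed anew, that share this pattern. In the steps of one class the same bonds change and the same ones share an atom; the members have at most 10 non-hydrogen atoms.

Begin at C4 of the reactant, a single open-chain molecule. C4 carries one hydrogen and the imine group, a double bond to a nitrogen that bears one hydrogen. Its neighbour C3 carries no hydrogen at all: it has C4, N8 and a methylene end, the last joined by a double bond. N8 carries one hydrogen and links C3 to C7. C7 is the carbon of a formyl group, with one hydrogen and a double bond to oxygen. You have, then, a chain of four reacting atoms: C4, C3, N8, C7.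

Which bonds change between them? C3-C4 breaks and N8-C7 breaks, which cuts the chain at both of its ends' links to the middle pair. C7-C4 forms, joining the two outer atoms of the chain, and N8-C3 rises to a double bond. What is new in the products? One molecule has C4 bonded to C7, with the imine group and the formyl group on adjacent carbons. In the other, C3 bears two double bonds, one to the methylene end and one to N8. And at the saddle point? There the reacting atoms C3, C4, C7 and N8 form a ring of four atoms.

B3LYP-D3(BJ)/def2-SVP for energies, geometries and harmonic frequencies alike, an ideal gas at 298.15 K and 1 atm; in this class one molecule passes through the saddle point, and barriers count from the minimum at the reactant end of the path. From electronic to Gibbs free energy a barrier adds three changes: zero-point energy, thermal enthalpy, and entropy times minus the temperature. For this step the calculation gives 98.8 kcal/mol in electronic energy and 94.6 kcal/mol in free energy: its correction is -4.2 kcal/mol. The entropy term alone comes to -0.1 kcal/mol: a single molecule keeps its translation and nearly all its rotation on the way to the saddle point. The class is counted over 151 steps: their median correction is -3.0 kcal/mol, and four in five of them fall between -4.1 kcal/mol and -1.5 kcal/mol; the step told here lies under that range. An estimate for a further step of the class: its electronic barrier with 3.0 kcal/mol taken off, give or take 1.5 kcal/mol; at least four counted steps in five bear that out. Here: 98.8 kcal/mol less 3.0 kcal/mol leaves 95.8 kcal/mol, against 94.6 kcal/mol computed: 1.2 kcal/mol apart, inside the margin; the margin is the longer of that range's two sides from the median, so a step beyond the end nearer the median can still lie inside it.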